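`COC(=O)[C:1](C#N)=[N+:3]=[N-:4].C[CH:6]=[CH2:9]`

Five atoms carry all the change at the saddle point: C1, N3 and N4 of the diazo compound `COC(=O)[C:1](C#N)=[N+:3]=[N-:4]`, and C6 and C9 of propene, `C[CH:6]=[CH2:9]`. They form a ring of five reacting atoms there, with the ester carbonyl group s-cis to the C1-N3 double bond. C1 bears the ester group and the cyano group. C6 bears the methyl group, and C9 is the methylene end of the alkene.

Reading the drawn structures forward, C1-C6 forms and N4-C9 forms. C1-N3 drops to a single bond, and C6-C9 drops to a single bond as well. The product is `COC(=O)[C@:1]1(C#N)[N:3]=[N:4][CH2:9][C@@H:6]1C`, in which the carbon with the ester and cyano groups stands next to the carbon with the methyl group.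

How high is the climb to this saddle point, and what does the ring closure give back? A word on conventions comes before any energy: what follows is electronic energy at B3LYP-D3(BJ)/def2-SVP in the gas phase wherever nothing else is named, with each barrier counted from the separated molecules. The optimised structures lead to a 15.2 kcal/mol barrier in electronic energy above the separated molecules at B3LYP-D3(BJ)/def2-SVP in the gas phase. The product side comes out with a reaction energy of -23.5 kcal/mol in electronic energy between the separate, relaxed molecules of the two sides at B3LYP-D3(BJ)/def2-SVP in the gas phase.

What does a chemist read for this barrier when a paper quotes another level? Starting with the levels that share the name of the geometry's own: set against B3LYP-D3(BJ)/def2-SVP, B3LYP/def2-SVP//B3LYP-D3(BJ)/def2-SVP raises the barrier, counted from the separated molecules, by 8.7 kcal/mol, both in electronic energy in the gas phase. With the other basis set beside it, set against B3LYP-D3(BJ)/def2-SVP, B3LYP/6-31G(d)//B3LYP-D3(BJ)/def2-SVP raises the barrier, counted from the separated molecules, by 6.6 kcal/mol, both in electronic energy in the gas phase (this shift includes the effect of dropping the dispersion correction).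

Next come the two levels of the second family. Set against B3LYP-D3(BJ)/def2-SVP, M06-2X/6-311+G(d,p)//B3LYP-D3(BJ)/def2-SVP raises the barrier, counted from the separated molecules, by 4.2 kcal/mol, both in electronic energy in the gas phase. For its partner, set against B3LYP-D3(BJ)/def2-SVP, M06-2X/def2-TZVP//B3LYP-D3(BJ)/def2-SVP raises the barrier, counted from the separated molecules, by 7.0 kcal/mol, both in electronic energy in the gas phase. The reaction energies of this pair are a reaction energy of -28.6 kcal/mol in electronic energy between the separate, relaxed molecules of the two sides at M06-2X/6-311+G(d,p)//B3LYP-D3(BJ)/def2-SVP in the gas phase and a reaction energy of -24.9 kcal/mol in electronic energy between the separate, relaxed molecules of the two sides at M06-2X/def2-TZVP//B3LYP-D3(BJ)/def2-SVP in the gas phase.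

One level remains, and set against B3LYP-D3(BJ)/def2-SVP, PBE0-D3(BJ)/def2-TZVP//B3LYP-D3(BJ)/def2-SVP raises the barrier, counted from the separated molecules, by 2.1 kcal/mol, both in electronic energy in the gas phase.

For anyone who wants the barriers themselves side by side: keeping the structures of the saddle point and of the minima on both sides as B3LYP-D3(BJ)/def2-SVP gave them, the barrier in electronic energy above the separated molecules in the gas phase is 15.2 kcal/mol at B3LYP-D3(BJ)/def2-SVP, 21.8 kcal/mol at B3LYP/6-31G(d), 24.0 kcal/mol at B3LYP/def2-SVP, 19.4 kcal/mol at M06-2X/6-311+G(d,p), 22.2 kcal/mol at M06-2X/def2-TZVP and 17.3 kcal/mol at PBE0-D3(BJ)/def2-TZVP.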